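First look, through the forecaster's eyes: `C[N+:8](=[CH2:4])[CH2-:6].CC(C)(C)C[C:5]#[CH:1]>>CC(C)(C)C[C:5]1=[CH:1][CH2:4][N:8](C)[CH2:6]1`. As drawn, from left to right, this step is a 1,3-dipolar cycloaddition of an azomethine ylide to an alkyne. Partner A is `[CH2:4]=[N+:8]([CH2-:6])C`, which bears C4, C6 and N8, and partner B is `[CH:1]#[C:5]CC(C)(C)C`, which bears C1 and C5.

The forecaster thought that only a methyl group on N8 and hydrogens on C4 and C6 would leave partner A an unstabilized, high-lying ylide. I check that against the drawing. N8 carries a methyl group and stands between the two methylene ends, C4 and C6. C1 bears a hydrogen. C5 bears a neopentyl group. C4 must bond to C1 and C6 must bond to C5, and that closes a five-membered ring.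

The forecaster reasoned that the neopentyl group would do little electronically but would hinder the approach to C5. It reasoned that the bond to the open end C1 should run ahead of the other. The forecaster expected C4-C1 to be the shorter of the two new bonds at the saddle point, with C6-C5 lagging behind it. It argued that the step should be strongly exothermic, trading one carbon-carbon pi bond and the charge-separated ylide for two new single bonds and a neutral ring. It concluded that the transition state should come early, with both bonds still long. It thought that the hindrance at C5 and an alkyne accepting less well than an alkene should push the barrier above that of the bare ylide.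

That is the forecast. I go to the calculation now, and I ask for the geometry of the saddle point. The optimised structure has C4-C1 at 2.51 Å at the transition state. The forecast of 2.22 Å for C4-C1 was 0.29 Å too short. Then I look at the neopentyl end, where the structure has C6-C5 at 2.52 Å. The forecast of 2.38 Å for C6-C5 was 0.14 Å too short, which counts as a hit. Now the pair: C4-C1 at the transition state, 2.51 Å, and C6-C5, 2.52 Å, are about the same. For scale I go to the finished ring, which has C4-C1 at 1.50 Å at the product end of the path and C6-C5 at 1.52 Å.

I fix my measure for the next question. By bond order is meant the Wiberg bond order in the IAO basis, by charge the IAO charge, at B3LYP-D3(BJ)/def2-SVP. How far have the two new bonds come? The saddle point carries a bond order of 0.21 for C4-C1 at the transition state and a bond order of 0.19 for C6-C5. The two forming bonds have made 18% of their change in bond order on average. The blind forecast that the transition state would be early holds: the saddle point is early.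

I check the pair against each other. At the transition state, C4-C1 and C6-C5 are about equally far along, and the structure has a synchronicity of 0.98 at the transition state. Along the path C4-C1 and C6-C5 change together, and the path runs in one stage. Then the bonds inside the partners. I find a bond order of 1.35 for C4-N8 at the transition state, a bond order of 1.35 for N8-C6 and a bond order of 2.65 for C1-C5.

Has charge moved between the partners? Partner A has given up 0.12 e of charge at the transition state, and partner B has taken up 0.12 e of charge at the transition state.

Now the frontier orbitals. Partner A has the HOMO of partner A at -4.2 eV at B3LYP-D3(BJ)/def2-SVP and the LUMO of partner A at 0.0 eV at B3LYP-D3(BJ)/def2-SVP. Partner B has the HOMO of partner B at -7.3 eV at B3LYP-D3(BJ)/def2-SVP and the LUMO of partner B at 0.9 eV at B3LYP-D3(BJ)/def2-SVP. The gap from the HOMO of partner B to the LUMO of partner A at B3LYP-D3(BJ)/def2-SVP, 7.2 eV, is larger than the gap from the HOMO of partner A to the LUMO of partner B at B3LYP-D3(BJ)/def2-SVP, 5.1 eV.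

Now I want energies, and I fix the convention. The level is ωB97M-V/def2-TZVP//B3LYP-D3(BJ)/def2-SVP in the gas phase, the energies are given in enthalpy and a barrier is counted from the complex of the two partners, unless something else is named. I start with what it costs to shape the partners for the saddle point. The electronic distortion energy of partner A at B3LYP-D3(BJ)/def2-SVP in the gas phase, 4.1 kcal/mol, is smaller than that of partner B, 5.7 kcal/mol. Their contact brings an electronic interaction energy of -11.4 kcal/mol between the two distorted partners at the transition state at B3LYP-D3(BJ)/def2-SVP in the gas phase. I step back to the whole step, which comes with a -76.7 kcal/mol reaction energy in enthalpy between the minima at the two ends of the path at ωB97M-V/def2-TZVP//B3LYP-D3(BJ)/def2-SVP in the gas phase. One height remains to settle: the path carries a barrier that comes to 4.1 kcal/mol in enthalpy above the complex of the two partners at ωB97M-V/def2-TZVP//B3LYP-D3(BJ)/def2-SVP in the gas phase. The blind forecast of 9.0 kcal/mol for the barrier in enthalpy above the complex of the two partners at ωB97M-V/def2-TZVP//B3LYP-D3(BJ)/def2-SVP in the gas phase was 4.9 kcal/mol too high.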